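In `CO[C:1]([CH:6]=[CH2:4])=[CH2:2].C1CC1[C:3](C1CC1)=[S:8]>>CO[C:1]1=[CH:6][CH2:4][C:3](C2CC2)(C2CC2)[S:8][CH2:2]1`, a methoxy group sits on C1 of the diene `[CH2:4]=[CH:6][C:1](=[CH2:2])OC`, directly next to the methylene end C2; the other methylene end, C4, is joined to the CH carbon C6. The thiocarbonyl carbon C3 of `[S:8]=[C:3](C1CC1)C1CC1` carries two cyclopropyl groups and is double-bonded to sulfur, S8. The step drawn here, read from left to right, is a hetero-Diels-Alder reaction of a diene with a thiocarbonyl compound. In the diene, C1-C2 and C4-C6 are drawn double and C6-C1 is drawn single. Two bonds form: C4-C3 joins one methylene end of the diene to the thiocarbonyl carbon, and C2-S8 joins the other methylene end to sulfur. C1-C2, C4-C6 and C3-S8 each drop to a single bond, and C6-C1 rises to a double bond. The product `CO[C:1]1=[CH:6][CH2:4][C:3](C2CC2)(C2CC2)[S:8][CH2:2]1` contains a new six-membered ring of five carbons and one sulfur. In this ring C3 bears both cyclopropyl groups, and S8 links C3 to C2. The geometries come from B3LYP-D3(BJ)/def2-SVP; the barriers, electronic energies in the gas phase, count from the separated molecules. At B3LYP-D3(BJ)/def2-SVP this step's barrier is 11.8 kcal/mol, at ωB97M-V/def2-TZVP 18.5 kcal/mol: a move by +6.7 kcal/mol. Computed alike, 148 steps of its class show a median move of +6.1 kcal/mol; the middle eight tenths reach from +3.9 kcal/mol to +7.2 kcal/mol: this step lies inside that span. The barrier at ωB97M-V/def2-TZVP of a next step computed alike is estimated by its barrier at B3LYP-D3(BJ)/def2-SVP with the class's median added, give or take 2.2 kcal/mol: eight of ten or more of the counted steps lay inside. With nothing added this step's barriers at B3LYP-D3(BJ)/def2-SVP and at ωB97M-V/def2-TZVP lie 6.7 kcal/mol apart; with the median added the sum reads 17.9 kcal/mol and misses by 0.6 kcal/mol: within the allowance. This step belongs to the 148 steps counted.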